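`FC(F)(F)[C:4]#[N+:9][O-:6].CS[CH:1]=[CH2:7]>>CS[C@@H:1]1[O:6][N:9]=[C:4](C(F)(F)F)[CH2:7]1`

`CC[C:4]#[N+:9][O-:6].CS[CH:1]=[CH2:7]>>CC[C:4]1=[N:9][O:6][C@@H:1](SC)[CH2:7]1`

The two reactions shown share their class: either one, taken from left to right as drawn, is a 1,3-dipolar cycloaddition of a nitrile oxide to an alkene.

The single change between the two structures is the group on C4: the trifluoromethyl member has a trifluoromethyl group there, the ethyl member an ethyl group. Two molecules stand on the left-hand side of each reaction. One is a nitrile oxide, in which C4 is triple-bonded to N9 and N9 is bonded to O6, with a formal positive charge on N9 and a formal negative charge on O6. The other is an alkene, with a C7-C1 double bond, a methylene end at C7 and a methylthio group on C1. One molecule stands on the right-hand side of each reaction: a five-membered ring running from O6 through N9, C4, C7 and C1 back to O6, with both formal charges gone. The right-hand side has two bonds that the left-hand side lacks: C4-C7 forms, and O6-C1 forms. C7-C1 drops to a single bond. C4-N9, drawn triple on the left, is drawn double on the right. No link between two atoms is gone outright. The changed group sits directly on C4, an atom whose bonds change, on both sides of each reaction; on the right-hand side, C4 is a ring atom bonded to N9 and C7.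

The four reaction energies are electronic energies, computed for the gas phase; the four numbers rest on the structures optimised at B3LYP-D3(BJ)/def2-SVP; either member's reaction energy is a difference between the separate, relaxed molecules of the two sides: right-hand side less left-hand side; two reaction energies within 1.0 kcal/mol of each other are too close to call; otherwise the more negative one is named as the lower.

The trifluoromethyl member has a reaction energy of -55.1 kcal/mol at M06-2X/def2-TZVP, the ethyl member one of -46.8 kcal/mol; the two differ by 8.3 kcal/mol, with the trifluoromethyl member the lower.

At ωB97M-V/def2-TZVP the reaction energy of the trifluoromethyl member is -57.8 kcal/mol and that of the ethyl member -50.8 kcal/mol: the trifluoromethyl member is lower in reaction energy by 7.0 kcal/mol.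

Subtracting the trifluoromethyl member's reaction energy from the ethyl member's gives the energy of a formal exchange: the ethyl member's reaction forwards, the trifluoromethyl member's backwards.

As the level changes, the trifluoromethyl member's reaction energy shifts by -2.7 kcal/mol, the ethyl member's by -4.0 kcal/mol; the difference was +8.3 kcal/mol and becomes +7.0 kcal/mol: a change of 1.3 kcal/mol.

For this class the count runs over 865 pairs, which draw on 961 reactions: the median sizes are 4.3 kcal/mol for the shift of a reaction energy and 0.3 kcal/mol for the change of a difference; in eight pairs out of ten the change stays at 0.7 kcal/mol or less; a lower member is named at M06-2X/def2-TZVP in 595 pairs; at ωB97M-V/def2-TZVP that member stays lower in 561, gives way in none, and the call is too close in 34; this pair is part of that count.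

Given a further pair from this class, the difference at ωB97M-V/def2-TZVP can be put equal to the one at M06-2X/def2-TZVP, a rule that is off by 0.7 kcal/mol or less eight times out of ten; in 561 of the 595 ranked pairs the lower member stays the same; one reaction energy alone shifts by 4.3 kcal/mol in the median, at least double the 0.3 kcal/mol of a difference; what is measured is the change of level, not the error of either level.

This pair: a change of 1.3 kcal/mol in the difference, outside the 0.7 kcal/mol that covers eight pairs in ten; the ranking is the same both times: the trifluoromethyl member lies lower at M06-2X/def2-TZVP and at ωB97M-V/def2-TZVP.

How often such an estimate holds was counted on some computed cases of the class; for further cases it may hold less often.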